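I start with what is drawn. The reactant is `C=CN(C)NCO`, with labels `C=CN(C)[NH:4][CH2:8][OH:7]`. C8 is a saturated carbon. It carries the hydroxyl oxygen O7, the hydrogen H8 and the nitrogen N4. N4 bears one hydrogen of its own and is tied to a second nitrogen. That second nitrogen holds a methyl group and a vinyl group.

Now the products: `[H]/[C-:8]=[NH+:4]/N(C)C=C` and water, `[OH2:7]`. I read off what must happen. C8-O7 breaks. C8-H8 breaks. O7-H8 forms. Both departing atoms come off the same carbon, and C8, O7 and H8 are the three atoms of the ring at the transition state. In the drawn product C8 carries a formal negative charge and N4 a formal positive one.

What would one expect from this alone? The forecaster reasoned that the lone pair on N4 could push toward C8 as the hydroxyl group departs. It reasoned that the carbon-oxygen stretch should come at the start, and that the hydrogen would begin to move only afterwards. The forecaster therefore expected two distinguishable stages through a single transition state. The forecaster argued that the hydrogen would have to loosen from carbon before it could settle on oxygen, so the carbon-hydrogen bond should change earlier than the oxygen-hydrogen bond. The forecaster judged the charge-separated product to be costly, so the transition state was expected to be late. The forecaster thought that the tight arc of the hydrogen and the costly product should both add to the barrier.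

Now I walk the path. I need conventions. On energies: what follows is electronic energy at B3LYP-D3(BJ)/def2-SVP in the gas phase wherever nothing else is named, with each barrier counted from the minimum at the reactant end of the path. On bonds: by bond order is meant the Wiberg bond order in the IAO basis.

I stop at a point on the way up and look at the three bonds around C8. There, 25% into the stretch of the path in which the bonds change, the electronic energy at B3LYP-D3(BJ)/def2-SVP in the gas phase stands at 41.3 kcal/mol above the minimum at the reactant end of the path; O7-H8 is 2.04 Å long (bond order 0.01), C8-H8 is 1.10 Å long (0.93), C8-O7 is 1.97 Å long (0.69).

Next I want the top. Where does it sit? The calculation says that the transition state lies at 56% of the stretch of the path in which the bonds change. On the position: the blind forecast that the transition state would be late does not hold: judged by how far the bond changes have come, the transition state is central.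

How high is it? The calculation gives a 62.8 kcal/mol barrier in electronic energy above the minimum at the reactant end of the path at B3LYP-D3(BJ)/def2-SVP in the gas phase. Beside it stands a 64.9 kcal/mol barrier in electronic energy above the minimum at the reactant end of the path at ωB97M-V/def2-TZVP//B3LYP-D3(BJ)/def2-SVP in the gas phase. On the height: the blind forecast of 65.0 kcal/mol for the barrier in electronic energy above the minimum at the reactant end of the path at B3LYP-D3(BJ)/def2-SVP in the gas phase came out 2.2 kcal/mol too high.

I go over the top and look at where H8 now stands between C8 and O7. The calculation finds that 76% into the stretch of the path in which the bonds change, the electronic energy at B3LYP-D3(BJ)/def2-SVP in the gas phase stands at 54.5 kcal/mol above the minimum at the reactant end of the path; O7-H8 is 1.02 Å long (bond order 0.65), C8-H8 is 1.54 Å long (0.24), C8-O7 is 2.22 Å long (0.24).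

Do the bonds change in separate phases? On the shape of the path: the blind forecast that the path would run in two stages does not hold: along the path the bonds change in one stage.

Then the two bonds to H8. The calculation finds that C8-H8 reaches half of its change at 61% of the stretch of the path in which the bonds change, and O7-H8 reaches half of its change at 61% of that stretch. On their sequence: the blind forecast that C8-H8 would change before O7-H8 along the path stays open: the calculation does not settle it.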